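`C[c:2]1[n:4][n:6][n:3](-c2cccc(-c3cccc(Cl)c3)c2)[n:9]1`

Structures first. C2 carries a methyl group and sits between N4 and N9. N3 sits between N6 and N9 and carries a benzene ring. I take the 3-chlorophenyl member as my model: `Cc1nnn(-c2cccc(-c3cccc(Cl)c3)c2)n1`. The central ring has five atoms, one carbon and four nitrogens.

Now the reaction: `C[c:2]1[n:4][n:6][n:3](-c2cccc(-c3cccc(Cl)c3)c2)[n:9]1>>C[C:2]#[N+:9][N-:3]c1cccc(-c2cccc(Cl)c2)c1.[N:4]#[N:6]`. Two bonds break, C2-N4 and N3-N6. N4 and N6 leave as `N#N`. What stays is a chain: the methyl group on C2, then N9, then N3 with its benzene ring. It is drawn as `C[C:2]#[N+:9][N-:3]c1cccc(-c2cccc(Cl)c2)c1`, with a triple bond between C2 and N9, a positive charge on N9 and a negative charge on N3. All twelve members share this change.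

What differs? One group on the benzene ring. I find it at the same place in every member: one ring carbon stands between its carbon and the carbon bearing N3. The central ring and its methyl group stay the same throughout.

I sort the twelve by what is attached there. Five carry a second benzene ring with halogen on it: 3-chlorophenyl, 4-chlorophenyl, 2-chlorophenyl, 2-fluorophenyl and 3,5-difluorophenyl. Two carry a furan ring: 2-furyl and 3-furyl. Three attach through a carbon with oxygen on it: acetyl, dimethylcarbamoyl and 1,3-dioxolan-2-yl. Two attach through oxygen: ethoxy and trifluoromethoxy.

So I have two questions. How high is the climb for each member? And what changes along with it?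

Energies now. One convention covers them: unless something else is named, an energy here is an electronic energy at ωB97M-V/def2-TZVP on geometries from B3LYP-D3(BJ)/def2-SVP in the gas phase, and a barrier is counted from the minimum at the reactant end of the path.

I begin with chlorine moved around the outer ring. In the calculation, the barrier in electronic energy above the minimum at the reactant end of the path at ωB97M-V/def2-TZVP//B3LYP-D3(BJ)/def2-SVP in the gas phase for the 3-chlorophenyl member, 46.5 kcal/mol, and that for the 4-chlorophenyl member, 46.6 kcal/mol, are about the same.

The third chlorine position goes beside an amide group. Set next to each other in the calculation, the barrier in electronic energy above the minimum at the reactant end of the path at ωB97M-V/def2-TZVP//B3LYP-D3(BJ)/def2-SVP in the gas phase for the dimethylcarbamoyl member, 46.0 kcal/mol, and that for the 2-chlorophenyl member, 46.6 kcal/mol, are about the same.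

Then I pair the 1,3-dioxolan-2-yl group with a furan. The calculation finds that the barrier in electronic energy above the minimum at the reactant end of the path at ωB97M-V/def2-TZVP//B3LYP-D3(BJ)/def2-SVP in the gas phase for the 1,3-dioxolan-2-yl member, 46.6 kcal/mol, and that for the 2-furyl member, 46.9 kcal/mol, are about the same.

For the other furan I take the acetyl group as neighbour, and here the barrier in electronic energy above the minimum at the reactant end of the path at ωB97M-V/def2-TZVP//B3LYP-D3(BJ)/def2-SVP in the gas phase for the acetyl member, 45.6 kcal/mol, is lower than that for the 3-furyl member, 46.9 kcal/mol.

The trifluoromethoxy member goes beside the 2-fluorophenyl member, where the barrier in electronic energy above the minimum at the reactant end of the path at ωB97M-V/def2-TZVP//B3LYP-D3(BJ)/def2-SVP in the gas phase for the trifluoromethoxy member, 45.5 kcal/mol, is lower than that for the 2-fluorophenyl member, 46.9 kcal/mol.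

One pair remains. As computed, the barrier in electronic energy above the minimum at the reactant end of the path at ωB97M-V/def2-TZVP//B3LYP-D3(BJ)/def2-SVP in the gas phase for the 3,5-difluorophenyl member, 46.2 kcal/mol, and that for the ethoxy member, 47.1 kcal/mol, are about the same.

All twelve sit within a range of 1.6 kcal/mol between the lowest and the highest value of the barrier in electronic energy above the minimum at the reactant end of the path at ωB97M-V/def2-TZVP//B3LYP-D3(BJ)/def2-SVP in the gas phase in the series.

Now the geometry at the top of the climb. How far have C2-N4 and N3-N6 come there? I need one definition for that: by bond order is meant the Wiberg bond order in the IAO basis, at B3LYP-D3(BJ)/def2-SVP.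

The saddle point of my model member shows 1.78 Å for C2-N4 and 2.19 Å for N3-N6 at the transition state of the 3-chlorophenyl member. In bond order, C2-N4 stands at 60% of its change in bond order, and N3-N6 stands at 76% of its change in bond order.

I check the acetyl member the same way. Its saddle point shows 1.77 Å for C2-N4 and 2.19 Å for N3-N6 at the transition state of the acetyl member. In bond order, C2-N4 stands at 59% of its change in bond order, and N3-N6 stands at 76% of its change in bond order.

Where does that place the saddle point on the path? The transition state is late in all twelve members.

Next quantity: the energy between the two ends of the path. In rising order of the reaction energy in electronic energy between the minima at the two ends of the path at ωB97M-V/def2-TZVP//B3LYP-D3(BJ)/def2-SVP in the gas phase: the acetyl member, 18.2 kcal/mol, and the trifluoromethoxy member, 18.3 kcal/mol, and the dimethylcarbamoyl member, 18.4 kcal/mol, about the same; the 3,5-difluorophenyl member, 19.7 kcal/mol, and the 1,3-dioxolan-2-yl member, 19.8 kcal/mol, and the 2-chlorophenyl member, 19.8 kcal/mol, and the 3-chlorophenyl member, 20.1 kcal/mol, and the 4-chlorophenyl member, 20.1 kcal/mol, and the 2-fluorophenyl member, 20.4 kcal/mol, and the 3-furyl member, 20.4 kcal/mol, and the 2-furyl member, 20.5 kcal/mol, and the ethoxy member, 20.7 kcal/mol, about the same.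

Does the reaction energy go along with the barrier here?

Among the twelve members, in every pair that differs in both, the lower barrier in electronic energy above the minimum at the reactant end of the path at ωB97M-V/def2-TZVP//B3LYP-D3(BJ)/def2-SVP in the gas phase goes with the lower reaction energy between the minima at the two ends of the path.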